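`C/[N:2]=[C:9](\C1CC1)[N-:6][N+:7]#[C:1]c1cccc([N+](=O)[O-])c1`

A methyl group sits on N2, a cyclopropyl group on C9, and a phenyl ring bearing a nitro group on C1. Between these atoms the open chain runs from N2 through C9, N6 and N7 to C1. The step as drawn is `C/[N:2]=[C:9](\C1CC1)[N-:6][N+:7]#[C:1]c1cccc([N+](=O)[O-])c1>>C[n:2]1[c:9](C2CC2)[n:6][n:7][c:1]1-c1cccc([N+](=O)[O-])c1`.

As drawn, from left to right, this step is a ring closure of an N-imidoyl nitrile imine to a 4H-1,2,4-triazole.

Which bonds have to change? C1-N2 is the one bond that forms, and no bond breaks as drawn. The product is a five-membered ring. How far apart are the two ends of the new bond at the saddle point, and how far has the bond come there?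

By bond order is meant the Wiberg bond order in the IAO basis, by charge the IAO charge, at B3LYP-D3(BJ)/def2-SVP. The optimised saddle point has C1-N2 measuring 2.52 Å at the transition state and a bond order of 0.16 for C1-N2. The ring in the product has C1-N2 measuring 1.38 Å at the product end of the path. On the scale of bond order, C1-N2 stands at 10% of its change in bond order at the transition state.

What of the neighbouring bonds along the chain? The same structure carries a bond order of 2.19 for C1-N7, a bond order of 1.73 for C9-N2 and a bond order of 1.10 for N6-C9.

Where between reactant and product does this point lie? The saddle point is early.

How do the two ends of the new bond stand in charge? The carbon end shows a charge of 0.07 e on C1 at the reactant end of the path and a charge of 0.13 e on C1 at the transition state. The nitrogen end shows a charge of -0.37 e on N2 at the reactant end of the path and a charge of -0.35 e on N2 at the transition state.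

How high is the climb to the saddle point? The setting, unless another is named: electronic energy, ωB97X-D/def2-SVP//B3LYP-D3(BJ)/def2-SVP, the gas phase, with a barrier measured from the minimum at the reactant end of the path. The ring closure has to pass a barrier of 3.7 kcal/mol above the minimum at the reactant end of the path, in electronic energy at ωB97X-D/def2-SVP//B3LYP-D3(BJ)/def2-SVP in the gas phase.

Does a continuum of acetonitrile alter that climb? Going from the gas phase to the SMD (solvation model based on density) continuum model of acetonitrile at B3LYP-D3(BJ)/def2-SVP, in electronic energy, moves the barrier, counted from the reactant at its lowest located minimum, by 0.8 kcal/mol: the two values count as about the same.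

Where does the step end? The path closes with a reaction energy that comes to -65.3 kcal/mol between the minima at the two ends of the path, in electronic energy at ωB97X-D/def2-SVP//B3LYP-D3(BJ)/def2-SVP in the gas phase.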